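`CN(C)C(=O)[C:3]1=[CH:4][CH:6]=[CH:9][C@@H:5]1[SiH:2](C)C`

Two bonds carry this step, Si2-C5 and Si2-C9, and I set them against the drawing: `CN(C)C(=O)[C:3]1=[CH:4][CH:6]=[CH:9][C@@H:5]1[SiH:2](C)C>>CN(C)C(=O)[C:3]1=[CH:5][C@@H:9]([SiH:2](C)C)[CH:6]=[CH:4]1`. Si2-C5 breaks. Si2-C9 forms. I read the ring now. It has five carbons: C3, C4, C6, C9 and C5, and C5 closes back onto C3. C5 and C9 are direct neighbours, so the silicon travels to the next ring atom. On the left, C3 carries the dimethylamide group and a double bond to C4. C6 has a double bond to C9. C5 holds the silicon, which bears two methyl groups and one hydrogen. On the right, the silicon stands on C9, and the double bonds lie between C3 and C5 and between C4 and C6. The ring has to reorganise as well. C5-C3 rises to a double bond. C6-C4 rises to a double bond. C9-C6 drops to a single bond. C4-C3 drops to a single bond.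

The step drawn here, read from left to right, is a [1,5]-sigmatropic shift of a silyl group around a cyclopentadiene ring.

I have the step, so I turn to the energies. The saddle point and the minima on both sides were optimised at B3LYP-D3(BJ)/def2-SVP, and I keep those geometries throughout. Every other level is a single point on them. How high is the barrier at the geometry's own level? What does each single point give for it? And what separates the two ends of the path?

What follows is electronic energy at B3LYP-D3(BJ)/def2-SVP in the gas phase wherever nothing else is named, with each barrier counted from the reactant at its lowest located minimum. I begin with the geometry's own level, where the step has a barrier of 15.5 kcal/mol in electronic energy above the reactant at its lowest located minimum at B3LYP-D3(BJ)/def2-SVP in the gas phase. I change the basis set next. That single point yields a barrier of 14.8 kcal/mol in electronic energy above the reactant at its lowest located minimum at B3LYP-D3(BJ)/def2-TZVP//B3LYP-D3(BJ)/def2-SVP in the gas phase. Now I take the other functionals, one by one, all with the same basis set. The first of them yields a barrier of 12.1 kcal/mol in electronic energy above the reactant at its lowest located minimum at M06-2X/def2-TZVP//B3LYP-D3(BJ)/def2-SVP in the gas phase. Then come a barrier of 13.2 kcal/mol in electronic energy above the reactant at its lowest located minimum at ωB97M-V/def2-TZVP//B3LYP-D3(BJ)/def2-SVP in the gas phase and a barrier of 14.0 kcal/mol in electronic energy above the reactant at its lowest located minimum at ωB97X-D/def2-TZVP//B3LYP-D3(BJ)/def2-SVP in the gas phase.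

Now the two ends of the path, in the same order. The geometry's own level yields a reaction energy in electronic energy between the separate, relaxed molecules of the two sides at B3LYP-D3(BJ)/def2-SVP in the gas phase that comes to 4.0 kcal/mol. The next single point carries a reaction energy in electronic energy between the separate, relaxed molecules of the two sides at B3LYP-D3(BJ)/def2-TZVP//B3LYP-D3(BJ)/def2-SVP in the gas phase that comes to 2.7 kcal/mol. After it I write down a reaction energy in electronic energy between the separate, relaxed molecules of the two sides at M06-2X/def2-TZVP//B3LYP-D3(BJ)/def2-SVP in the gas phase that comes to 2.3 kcal/mol. Then come a reaction energy in electronic energy between the separate, relaxed molecules of the two sides at ωB97M-V/def2-TZVP//B3LYP-D3(BJ)/def2-SVP in the gas phase that comes to 2.2 kcal/mol and a reaction energy in electronic energy between the separate, relaxed molecules of the two sides at ωB97X-D/def2-TZVP//B3LYP-D3(BJ)/def2-SVP in the gas phase that comes to 1.9 kcal/mol.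

How large is each shift of the barrier? I go back to the saddle point and keep my order. Set against B3LYP-D3(BJ)/def2-SVP, B3LYP-D3(BJ)/def2-TZVP//B3LYP-D3(BJ)/def2-SVP moves the barrier, counted from the reactant at its lowest located minimum, by 0.7 kcal/mol, which counts as about the same, both in electronic energy in the gas phase. I move on to the next name: set against B3LYP-D3(BJ)/def2-SVP, M06-2X/def2-TZVP//B3LYP-D3(BJ)/def2-SVP lowers the barrier, counted from the reactant at its lowest located minimum, by 3.4 kcal/mol, both in electronic energy in the gas phase. Then, set against B3LYP-D3(BJ)/def2-SVP, ωB97M-V/def2-TZVP//B3LYP-D3(BJ)/def2-SVP lowers the barrier, counted from the reactant at its lowest located minimum, by 2.2 kcal/mol, both in electronic energy in the gas phase. I close the list with the remaining name: set against B3LYP-D3(BJ)/def2-SVP, ωB97X-D/def2-TZVP//B3LYP-D3(BJ)/def2-SVP lowers the barrier, counted from the reactant at its lowest located minimum, by 1.5 kcal/mol, both in electronic energy in the gas phase.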